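What happens to the barrier of this ring closure when the methyl group at one end of a diene gives way to a chlorine atom? Begin with the methyl member as drawn: `C/[CH:5]=[CH:3]/[CH:8]=[CH2:4].Fc1cccc(C[CH:6]=[O:2])c1>>C[C@H:5]1[CH:3]=[CH:8][CH2:4][O:2][C@@H:6]1Cc1cccc(F)c1`. You have the diene `C=C/C=C/C` and the aldehyde `O=CCc1cccc(F)c1`. The chloro member keeps that aldehyde and changes one group on the diene, which is now `C=C/C=C/Cl`.

Where does the changed group sit? On C5, and C5 is a reacting atom: it gains a new bond to C6, the aldehyde carbon. At the other end of the diene, C4 gains a new bond to O2, the aldehyde oxygen. Two bonds form, and the product holds a ring of six atoms: C5, C3, C8, C4, O2 and C6. In the drawn product, C3-C8 rises to a double bond, while C5-C3, C8-C4 and C6-O2 each drop to a single bond.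

You now have three open questions. Does the change at C5 move the barrier? Does it alter the situation at C5 itself? Does it reach C4 and O2 on the other side of the ring?

Take the barrier now. Energies are given in electronic energy at ωB97M-V/def2-TZVP//B3LYP-D3(BJ)/def2-SVP in the gas phase and a barrier is counted from the separated molecules, unless something else is named. Each member's transition state is the exo one; the endo paths are not compared here. In the calculation, from the methyl member to the chloro member the barrier in electronic energy above the separated molecules at ωB97M-V/def2-TZVP//B3LYP-D3(BJ)/def2-SVP in the gas phase goes down by 2.3 kcal/mol, from 26.2 kcal/mol to 23.9 kcal/mol.

Next, look at each transition state in turn, and judge for yourself what you are seeing. By bond order is meant the Wiberg bond order in the IAO basis, by charge the IAO charge, at B3LYP-D3(BJ)/def2-SVP. Where does each one stand on the path? Here, the transition state is central in both members.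

The changed group stands on C5, so begin at that atom. The optimised structures show -0.14 e on C5 at the transition state of the methyl member and -0.16 e on C5 at the transition state of the chloro member.

What about C5-C6 and C4-O2, and the atoms across the ring? Across the pair, the two members are about the same in the mean share of their change in bond order that the two forming bonds have made, the charge on C4, the charge on C6, the charge on O2 and the synchronicity, all at the transition state.

Where does each member end once the ring has closed? For the two products, the reaction energy in electronic energy between the separate, relaxed molecules of the two sides at ωB97M-V/def2-TZVP//B3LYP-D3(BJ)/def2-SVP in the gas phase for the methyl member, -26.9 kcal/mol, is higher than that for the chloro member, -30.3 kcal/mol.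

Last, return to the barriers, this time from the method that produced the geometries: the barrier in electronic energy above the separated molecules at B3LYP-D3(BJ)/def2-SVP in the gas phase for the methyl member, 19.7 kcal/mol, is higher than that for the chloro member, 16.9 kcal/mol.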